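Which bonds have to be made and which broken, atom by atom, in `[NH:9]=[NH+:6][NH-:5].CO[CH:3]=[CH2:1]>>CO[C@@H:3]1[NH:5][NH:6][NH:9][CH2:1]1`?

The step drawn here, read from left to right, is a 1,3-dipolar cycloaddition of an azimine to an alkene.

Two bonds form: N9-C1 and N5-C3. No bond breaks. N9-N6 drops to a single bond, and C1-C3 drops to a single bond.

What are the two molecules on the left? The azimine is an open chain of three nitrogens, N9, N6 and N5, each bearing one hydrogen. N6 carries the formal positive charge and N5 the formal negative charge. The alkene has a methylene end, C1, and a second carbon, C3, which bears one hydrogen and the methoxy group.

What stands on the right? One neutral molecule, `CO[C@H:3]1[CH2:1][NH:9][NH:6][NH:5]1`, with a saturated ring of five atoms, three nitrogens and two carbons, in the sequence C3, N5, N6, N9, C1. The formal charges are gone. C3 is a stereocentre, drawn as a single configuration.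

Electronic energies in the gas phase are used throughout; by reaction energy is meant the difference between the separate, relaxed molecules of the two sides; the two levels differ in how the energy is computed, not in the structures: the geometries are those of B3LYP-D3(BJ)/def2-SVP.

This step's reaction energy is -28.8 kcal/mol at B3LYP/def2-SVP and -33.3 kcal/mol at B3LYP-D3(BJ)/def2-SVP: a shift of -4.5 kcal/mol.

Among the 232 steps counted for this class, shifts run from -10.9 kcal/mol to -7.8 kcal/mol in eight cases of ten, with a median of -9.4 kcal/mol; this step is among those counted and lies over that span.

With a further step of this class in hand, take 9.4 kcal/mol off the value at B3LYP/def2-SVP, and the result estimates that step's reaction energy at B3LYP-D3(BJ)/def2-SVP, usually to within 1.6 kcal/mol, as far as that span reaches from the median; the margin tells how well the one level can stand in for the other in this class, not how accurate either is.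

On this step: -28.8 kcal/mol less 9.4 kcal/mol gives -38.2 kcal/mol; the calculation at B3LYP-D3(BJ)/def2-SVP has -33.3 kcal/mol; the difference, 4.9 kcal/mol, is outside the margin.

How often such an estimate holds was counted on some computed cases of the class; for further cases it may hold less often.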